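Exam question: for the step `[N+](=O)([O-])c1cc(cc(OC)[c:7]1[O-:6])[C@H]1Oc2ccccc2C(C1)=O.C[CH2:3][Br:5]>>[O-][N+](c1[c:7](c(OC)cc([C@H]2Oc3c(C(C2)=O)cccc3)c1)[O:6][CH2:3]C)=O.[Br-:5]`, what is the barrier, and how long are the two changing bonds at the transition state?

The forecaster thought that O6 of the substrate would attack C3 from the side opposite Br5 and that Br5 would leave as bromide. It reasoned that O6 would be a poor nucleophile for an anion. The forecaster argued that the negative charge on O6 would spread into the ring and especially into the nitro group beside it. The methoxy group was expected to add a small inductive withdrawal with little compensating donation. The forecaster judged that the remote ring system would matter only slightly. It reasoned that this stabilised anion would need far more than a simple alkoxide. The methyl group on C3 was expected to add a further penalty compared with a methyl halide. The forecaster guessed a figure for the barrier from these reasons. It reasoned that a weak nucleophile would need substantial bond breaking before binding well. The forecaster expected C3-Br5 to be clearly stretched at the transition state, and it expected O6-C3 to stand well above its final length.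

As drawn, the step is a substitution of halide by an aryloxide.

The drawn structures give the frame. In the substrate, O6 sits on C7, and the two ring carbons next to C7 bear the nitro group and the methoxy group. O6-C3 forms and C3-Br5 breaks. In the products O6 is bonded to C3, and bromide stands alone.

OrbMol v2 (a neural network potential) gave coordinates and energies. For this step, energies are gas-phase electronic energy, measured from the two partners' complex, unless said otherwise.

How high does the barrier lie? The calculation shows an 18.5 kcal/mol barrier. The blind guess of 20.0 kcal/mol for the barrier came out 1.5 kcal/mol too high. A single starting conformer stands behind the barrier.

Now the shape of the saddle point. The computed structure shows O6-C3-Br5 at 165° at the saddle.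

GFN2-xTB yielded the Wiberg bond orders and the charges. The three bonds around the reacting centre appear with a bond order of 0.32 for O6-C3 at the saddle, a bond order of 0.49 for C3-Br5 and a bond order of 1.41 for C7-O6. The two partners can be compared as well: the substrate has given up charge at the saddle point, and the bromoethane has taken up charge at the saddle point.

That leaves the lengths, and the bond to bromine comes next. The bromoethane has C3-Br5 of length 1.97 Å at the path's reactant end, against C3-Br5 measuring 2.52 Å in the transition state. The guess of 2.40 Å for C3-Br5 came out 0.12 Å too short.

The carbon-oxygen bond between O6 and C3 remains. The product has an O6-C3 length of 1.47 Å at the end of the path, and the saddle point has O6-C3 at 2.01 Å at the saddle. The forecast of 2.00 Å for O6-C3 was 0.01 Å too short. The potential approximates ωB97M-V with def2-TZVPD.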